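Look first at what is drawn on the board. Both `COc1cccc([C@@H:2]2[CH:1]=[CH:4][CH2:8]2)c1` and `CC(C)(C)O[C@H:2]1[CH:1]=[CH:4][CH2:8]1` hold a four-membered ring with one double bond. One thing differs, and it is the group on C2: a 3-methoxyphenyl ring in one molecule, and a tert-butoxy group joined through its oxygen in the other. What happens at C2? Read the first reaction: `COc1cccc([C@@H:2]2[CH:1]=[CH:4][CH2:8]2)c1>>COc1cccc(/[CH:2]=[CH:1]/[CH:4]=[CH2:8])c1`. The second runs over the same atoms: `CC(C)(C)O[C@H:2]1[CH:1]=[CH:4][CH2:8]1>>CC(C)(C)O/[CH:2]=[CH:1]/[CH:4]=[CH2:8]`. C2-C8 breaks, C2-C1 rises to a double bond, C4-C8 rises to a double bond, and C1-C4 drops to a single bond. The changed group sits directly on C2, an atom that loses a bond.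

What can you guess from the drawings alone? The forecaster reasoned that the breaking C2-C8 bond would develop an empty orbital able to accept electrons from a group on C2. It reasoned that a lone pair on an oxygen attached directly to C2 should be an excellent donor of this kind. The forecaster thought that an aryl ring would help the opening by conjugating with the developing diene, but it judged this effect weaker than donation from a directly attached oxygen. It reasoned that a methoxy group meta to the attachment point would add little donation to C2. The forecaster concluded that the tert-butoxy member should have the lower barrier, and it expected a clear gap between the two.

The level is ωB97M-V/def2-TZVP//B3LYP-D3(BJ)/def2-SVP in the gas phase and the energies are given in electronic energy, unless something else is named; a barrier is counted from the reactant at its lowest located minimum. The blind forecast that the tert-butoxy member would have the lower barrier holds: the barrier in electronic energy above the reactant at its lowest located minimum at ωB97M-V/def2-TZVP//B3LYP-D3(BJ)/def2-SVP in the gas phase for the tert-butoxy member, 26.5 kcal/mol, is lower than that for the 3-methoxyphenyl member, 31.3 kcal/mol. How wide is the gap? The barrier in electronic energy above the reactant at its lowest located minimum at ωB97M-V/def2-TZVP//B3LYP-D3(BJ)/def2-SVP in the gas phase of the 3-methoxyphenyl member lies 4.8 kcal/mol above that of the tert-butoxy member. The blind forecast of 5.0 kcal/mol for the gap by which the tert-butoxy member would lie below the other, both barriers taken in electronic energy above the reactant at its lowest located minimum at ωB97M-V/def2-TZVP//B3LYP-D3(BJ)/def2-SVP in the gas phase, came out 0.2 kcal/mol too large, which counts as a hit.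

Now you can look inside the two transition states. By bond order is meant the Wiberg bond order in the IAO basis, at B3LYP-D3(BJ)/def2-SVP. Take C2-C8 to begin with, the bond on the carbon that carries the changed group: how long is it, and how far has it come? The two members are about the same in the C2-C8 distance and the share of its change in bond order that C2-C8 has made, all at the transition state. And where does each saddle point sit on its path? The transition state is central in both members.

Where does each step end? The reaction energy in electronic energy between the separate, relaxed molecules of the two sides at ωB97M-V/def2-TZVP//B3LYP-D3(BJ)/def2-SVP in the gas phase for the tert-butoxy member, -12.4 kcal/mol, and that for the 3-methoxyphenyl member, -11.7 kcal/mol, are about the same. One question remains: what do the two barriers look like with the method that supplied the geometries? The barrier in electronic energy above the reactant at its lowest located minimum at B3LYP-D3(BJ)/def2-SVP in the gas phase for the 3-methoxyphenyl member, 27.3 kcal/mol, is higher than that for the tert-butoxy member, 23.4 kcal/mol.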